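A forecaster of this step had the structures in view, along with the list of changing bonds and the setting of the calculation, and it had sight of no computed energy, length or charge. The reaction as drawn is `[O-:10][C@@]([C@H]([C@H]1O[C@H]([C@H](O)[C@@H](C1)O)n1c([nH]c(=O)cc1)=O)NC([C@H](CCSC)N)=O)([NH+:7]1CCCC1)OCC(F)(F)F.c1c[nH:4][c:9](=[O:1])cc1>>[C@H]([C@H]1O[C@H]([C@@H]([C@H](O)C1)O)n1c(=O)[nH]c(=O)cc1)([C@]([N:7]1CCCC1)(OCC(F)(F)F)[OH:10])NC([C@H](CCSC)N)=O.[c:9]1(cccc[n:4]1)[OH:1]`. The change drawn is a proton relay through 2-pyridone which converts a zwitterionic tetrahedral adduct into the neutral one. The tetrahedral carbon of the substrate bears N7, which belongs to a pyrrolidine ring, holds H7 and carries a positive formal charge. The same carbon bears O10, with a negative formal charge, and a trifluoroethoxy group. In the pyridone, N4 holds H4 and the ring carbon C9 bears O1. Four bonds to hydrogen change: O10-H4 and H7-O1 form, while N7-H7 and N4-H4 break. In the products, O10 bears the former H4, O1 bears the former H7, and both formal charges are gone.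

From these structures the forecaster reasoned that separated charges on atoms bonded to the same carbon would be very costly in the gas phase. It reasoned that O10 should be strongly basic and that N7 should be a good acid. The forecaster expected the pyridone to bridge both sites in the reactants, so that little movement of the heavy atoms would be needed. The forecaster judged that the barrier would be mostly the cost of stretching the two bonds to hydrogen, before neutralising the charges released energy. It pictured one concerted motion in which H4 would shift to O10 ahead of H7. The forecaster expected O1 to become pyridonate-like and then to pull H7 from N7. At the transition state H7 should sit nearer to N7 than to O1. From these considerations the forecaster inferred one value for the barrier and one length each for N7-H7 and H7-O1.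

The calculation now takes over. The source of the geometries and energies is OrbMol v2, which is a neural network potential. Numbers mean gas-phase electronic energy, counted from the reactant-side minimum; in that minimum the molecules form one complex. This step has a 5.9 kcal/mol barrier. The blind forecast of 3.5 kcal/mol for the barrier ended up 2.4 kcal/mol too low. One conformer and arrangement of the partners was followed, and a lower one is not ruled out.

How far have the bonds to H4 changed? The pyridone in the reactants shows N4-H4 at 1.05 Å at the reactant end, and the saddle point shows N4-H4 measuring 1.38 Å at the transition state. At O10, the saddle point has O10-H4 of length 1.13 Å at the saddle point, and the product has O10-H4 of length 1.00 Å at the end of the path. GFN2-xTB provided the bond orders, of Wiberg's kind. In those terms the saddle point has O10-H4 with a bond order of 0.53 in the transition state and N4-H4 with a bond order of 0.33. The two bonds to H7 in that structure show N7-H7 with a bond order of 0.66 and H7-O1 with a bond order of 0.23. For the carbon-oxygen bond of the pyridone, the same structure has O1-C9 with a bond order of 1.34.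

The lengths around H7 come now. At N7, the reactant has N7-H7 measuring 1.04 Å at the reactant end, and the saddle point has N7-H7 of length 1.12 Å in the transition state. The forecast of 1.19 Å for N7-H7 ended up 0.07 Å too long. N7-H7 at the saddle point, 1.12 Å, is shorter than N4-H4, 1.38 Å. At O1, the product has an H7-O1 separation of 1.00 Å at the product end, and the saddle point has an H7-O1 distance of 1.45 Å at the saddle point. The forecast of 1.35 Å for H7-O1 lay 0.10 Å too short. The potential was built to copy ωB97M-V with def2-TZVPD. The energy of the saddle point was lowered by three tenths of a kcal/mol, a correction fitted to DFT on steps of this kind. The electronic energies hold no zero-point energy, while a hydrogen moves in this step.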